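Two sets of groups flank the reacting atoms of `C=C[C:8]#[N+:9][O-:6].O=[N+]([O-])/[CH:7]=[CH:2]/C1CC1>>C=C[C:8]1=[N:9][O:6][C@H:7]([N+](=O)[O-])[C@H:2]1C1CC1`. On the left stands a nitrile oxide: C8 carries a vinyl group and is triply bonded to N9, which bears a formal positive charge, and N9 is joined to O6, which bears a formal negative charge. On the right stands a nitroalkene: C7 carries the nitro group through its nitrogen, C2 carries a cyclopropyl group, and the two groups are drawn trans across the double bond. Each of C7 and C2 also holds one hydrogen.

The product shows how the two molecules connect. C8 is bonded to C2 and O6 to C7, and these two new bonds close a five-membered ring made up of C8, N9, O6, C7 and C2. Read around that ring, the vinyl group stays on C8, the cyclopropyl group on C2 stands next to C8, and the nitro group on C7 stands next to the ring oxygen O6. The nitro-bearing carbon is therefore the one that takes the oxygen, and the cyclopropyl-bearing carbon is the one that takes the carbon of the nitrile oxide. The product is drawn with defined stereocentres at C7 and C2. C2-C7 drops to a single bond, and C8-N9, triple in the reactant, is drawn double in the product. The formal charges on N9 and O6 are gone from the drawn ring, while the nitro group keeps its own pair. The vinyl double bond and the three-membered ring are drawn intact on both sides of the arrow. At the saddle point the reacting atoms form a ring of five atoms. The open question is the height of that saddle point.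

Energies are electronic, at B3LYP-D3(BJ)/def2-SVP; the barrier is counted from the complex of the two partners; each number in a solvent rests on single points at the gas-phase geometries and is set against the gas phase; 0.5 kcal/mol or less counts as about the same. The calculation finds a barrier of 19.7 kcal/mol in the gas phase for this step. With the conductor-like model, acetonitrile lowers the barrier by 2.4 kcal/mol; toluene lowers it by 1.2 kcal/mol. With SMD, acetonitrile lowers the barrier by 2.2 kcal/mol; toluene lowers it by 0.4 kcal/mol: the second counts as about the same as in the gas phase. For toluene SMD leaves the barrier 0.8 kcal/mol above the conductor-like model's, the larger of the two gaps between the models. By charge is meant the IAO charge. The labelled atoms are C8, N9 and O6 of the nitrile oxide and C7 and C2 of the nitroalkene: C8-C2 and O6-C7 form, C2-C7 drops to a single bond, and C8-N9 is drawn triple in the reactant and double in the product. Signs aside, the labelled atoms bear 0.11 e less charge at the transition state than at the reactant end of the path. Take 100 steps computed alike whose labelled atoms bear over 0.10 e less charge, signs aside, at the transition state: acetonitrile in the conductor-like model lowers the barrier in 31 of them, leaves it about the same in 35 and raises it in 34; this step is among the 31 with the lower barrier; in SMD acetonitrile lowers this step's barrier.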